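`[Pd+:2]<-1(<-[P:6](C)(C)C)(<-[CH2:5]=[CH:4]1C#N)(<-[P:3](C)(C)C)[c:1]1c(/C=C/C(=O)/C=C/c2cc(OC)c(O)cc2)cccc1`

Next to the metal you find phosphorus atoms carrying methyl groups, an aryl ring bonded through C1, and an alkene, C4-C5, with a nitrile group on C4. Here is the step: `[Pd+:2]<-1(<-[P:6](C)(C)C)(<-[CH2:5]=[CH:4]1C#N)(<-[P:3](C)(C)C)[c:1]1c(/C=C/C(=O)/C=C/c2cc(OC)c(O)cc2)cccc1>>[Pd+:2]<-1(<-[P:6](C)(C)C)([C@@H:4]([CH2:5][c:1]21ccccc2/C=C/C(=O)/C=C/c1ccc(O)c(c1)OC)C#N)<-[P:3](C)(C)C`. The drawing shows an insertion of an alkene into a bond between cationic palladium and an aryl carbon. How do you read the marks on the metal? An arrow marks a ligand atom that lends electrons to the metal, and arrows from neighbouring carbons stand for one side-on hold. Both energies and geometries were taken from OrbMol v2, a neural network potential. What sits on the palladium? In the starting complex Pd2 carries two trimethylphosphine ligands. The ring carbon beside C1 bears a long chain: an alkene, a ketone, another alkene, and then a benzene ring with hydroxy and methoxy groups. What about the charge? The system is a singly charged cation, computed without a counterion. Which atoms take part? As drawn, C1-C5 forms, Pd2-C5 breaks, C4-C5 drops from a double to a single bond and Pd2-C1 loosens. In the final drawing C5 is bonded to C1 and to C4, and C4 is bonded to Pd2 and still holds the nitrile group. Now, what does the drawing leave open? First, how do the groups stand around the metal? On Pd2, C1 lies opposite P6 at the start and C4 opposite P3 at the end, and no rearranged form was examined. Next, must the alkene turn before it reacts? The alkene starts in the plane of the other ligands, so no turn from an upright form is in the barrier. And what becomes of C1? C1 stays on Pd2 at the end in a looser hold, drawn as an arrow. Now follow the shape, beginning with the new bond. C1-C5 moves from 2.57 Å in the starting form to 2.05 Å at the top of the barrier and to 1.52 Å in the final form. What happens to the old alkene? C4-C5 is 1.36 Å in the starting form, 1.42 Å at the top of the barrier and 1.53 Å in the final form. And the bonds on the metal? Pd2-C1 is 2.07 Å in the starting form and 2.15 Å at the top of the barrier. Pd2-C5 stands at 2.35 Å at the top of the barrier, against 2.39 Å in the starting form and 2.70 Å in the final form. At the top of the barrier Pd2-C4 is 2.14 Å, in the final form 2.08 Å. What do the phosphorus ligands do? Pd2-P6 goes from 2.41 Å through 2.33 Å at the top of the barrier to 2.26 Å. At the top of the barrier Pd2-P3 reads 2.33 Å; it is 2.31 Å in the starting form and 2.39 Å in the final form. What about the energies? OrbMol v2 aims to copy ωB97M-V/def2-TZVPD, and a small network trained at that level on like steps corrected its electronic energies. On what scale do you read them? The measure is gas-phase electronic energy, from the first minimum. What do you pay to get over? You pay a climb of 4.8 kcal/mol to the saddle point. The barrier is that of a single starting conformer. And where do you land? The step ends 19.9 kcal/mol below its start. Set against that stands 24.7 kcal/mol for the reverse step.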